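How high is the barrier of the step `C[C@H](c1ccc(F)cc1)[CH:3]=[O+:6][BH-:8](C)C>>C[C@H](c1ccc(F)cc1)[CH2:3][O:6][B:8](C)C`, how long are its changing bonds at the transition state, and what does that transition state look like?

The forecaster saw the structures and the bonds that change, and it saw no number of the calculation. The drawing can be read directly. On the left, B8 carries two methyl groups, H8 and a formal negative charge. B8 is bonded to O6, which carries a formal positive charge and is drawn with a double bond to C3. C3 holds one further hydrogen and is joined to a stereocentre bearing a methyl group and a para-fluorophenyl ring. On the right, the former H8 is bonded to C3, B8 is neutral and keeps its two methyl groups and O6, and both formal charges are gone. H8-C3 forms, B8-H8 breaks, and C3-O6 drops to a single bond. As drawn, from left to right, this step is a hydride shift from boron to carbon in the Lewis adduct of a borane and a carbonyl compound.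

The forecaster reasoned that the positive charge on the coordinated oxygen made C3 strongly electrophilic. It reasoned that the hydride on the anionic boron was an excellent donor. The forecaster concluded that the electronic driving force was large and that the step should release a great deal of energy. The forecaster thought the price would lie in the geometry. B8-H8 would have to bend toward C3, and the boron-oxygen bond would have to shorten. The barrier should then come from this geometric price. The forecaster concluded that the transition state should come early because the step was exothermic and the hydride highly activated. It expected B8-H8 to be stretched in moderate measure, and it expected H8-C3 to remain long. It pictured the heavy atoms as still close to the reactant.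

For the energies, the level is ωB97M-V/def2-TZVP//B3LYP-D3(BJ)/def2-SVP in the gas phase and the energies are given in free energy (low modes after Grimme, 1 M), unless something else is named; a barrier is counted from the reactant at its lowest located minimum. The calculation finds a 12.2 kcal/mol barrier in free energy (low modes after Grimme, 1 M) above the reactant at its lowest located minimum at ωB97M-V/def2-TZVP//B3LYP-D3(BJ)/def2-SVP in the gas phase. The blind forecast of 12.0 kcal/mol for the barrier in free energy (low modes after Grimme, 1 M) above the reactant at its lowest located minimum at ωB97M-V/def2-TZVP//B3LYP-D3(BJ)/def2-SVP in the gas phase lies 0.2 kcal/mol under the calculated value and counts as a hit. It also yields a reaction energy in free energy (low modes after Grimme, 1 M) between the separate, relaxed molecules of the two sides at ωB97M-V/def2-TZVP//B3LYP-D3(BJ)/def2-SVP in the gas phase that comes to -43.1 kcal/mol.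

Now the geometry of the saddle point. This structure has a single imaginary frequency of 233i cm-1, and the path runs in one stage. H8-C3 makes up 97% of the stretching of the two forming and breaking bonds in the imaginary mode, and B8-H8 makes up 3% of the stretching of the two forming and breaking bonds in the imaginary mode.

The new carbon-hydrogen bond settles at H8-C3 at 1.10 Å at the product end of the path. The optimised saddle-point structure has H8-C3 at 1.92 Å at the transition state. The forecast of 1.45 Å for H8-C3 is 0.47 Å shorter than the calculated value.

The bond that breaks starts from B8-H8 at 1.23 Å at the reactant end of the path. The saddle-point structure has B8-H8 at 1.25 Å at the transition state. The forecast of 1.35 Å for B8-H8 is 0.10 Å longer than the calculated value and counts as a hit.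

Turning to bonding, charges are IAO charges and bond orders are Wiberg bond orders in the IAO basis, at B3LYP-D3(BJ)/def2-SVP. The two bonds to the migrating atom show a bond order of 0.10 for H8-C3 at the transition state and a bond order of 0.80 for B8-H8. The two bonds to oxygen show a bond order of 1.54 for C3-O6 and a bond order of 0.38 for B8-O6. For the migrating atom, compare -0.07 e on H8 at the reactant end of the path with -0.01 e on H8 at the transition state. The boron end pairs 0.09 e on B8 at the reactant end of the path with 0.17 e on B8 at the transition state. The carbon end pairs 0.29 e on C3 at the reactant end of the path with 0.31 e on C3 at the transition state.

The last question is the look of the transition state. H8-C3 stands at 10% of its change in bond order, and B8-H8 stands at 15% of its change in bond order. The two forming and breaking bonds have made 12% of their change in bond order on average. The blind forecast that the transition state would be early holds: the transition state is early.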